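`COC(=O)c1ccc[c:8]([O:3]/[C:5](C)=[N:6]/C)c1>>COC(=O)c1ccc[c:8]([N:6](C)[C:5](C)=[O:3])c1`

`C/[N:6]=[C:5](\C)[O:3][c:8]1cccc(-c2ccoc2)c1>>C[N:6]([C:5](C)=[O:3])[c:8]1cccc(-c2ccoc2)c1`

The two reactions shown share their class: either one, taken from left to right as drawn, is a Chapman rearrangement.

One group separates the two reactions: the methoxycarbonyl member carries a methoxycarbonyl group on its benzene ring, at the position where the 3-furyl member carries a 3-furyl group. On the left-hand side of each reaction, the benzene ring is joined through its carbon C8 to O3, and O3 is joined to C5. C5 bears a methyl group and is double-bonded to N6, which bears a methyl group of its own. On the right-hand side stands an amide, with the ring on N6 and C5 as the carbonyl carbon.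

For both members, the C8-N6 bond forms and the C8-O3 bond breaks. O3-C5 rises to a double bond, and C5-N6 drops to a single bond.

The changed group stands on neither C8 nor a ring carbon next to C8. One ring carbon lies between C8 and the carbon bearing the group, and this holds on both sides of each reaction. In the methoxycarbonyl member, the ring is bonded to the ester's carbonyl carbon. In the 3-furyl member, it is bonded to position three of a five-membered furan ring.

The four numbers rest on the structures optimised in the gas phase; what is compared throughout is the electronic reaction energy at B3LYP-D3(BJ)/def2-SVP; a difference of 1.0 kcal/mol or less is too close to call; above that, the lower reaction energy is the more negative or less positive one; either member's reaction energy is a difference between the reactant and the product, each at its lowest located minimum: right-hand side less left-hand side.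

The methoxycarbonyl member has a reaction energy of -20.6 kcal/mol in the gas phase, the 3-furyl member one of -21.2 kcal/mol; with a difference of 0.6 kcal/mol no lower member is named.

In a conductor-like polarizable continuum model of toluene the methoxycarbonyl member shows a reaction energy of -21.4 kcal/mol, the 3-furyl member one of -22.6 kcal/mol: a difference of 1.2 kcal/mol, and the 3-furyl member lies lower.

Run the 3-furyl member's reaction forwards and the methoxycarbonyl member's backwards, on paper: the energy of that exchange is the 3-furyl member's reaction energy less the methoxycarbonyl member's.

As the medium changes, the methoxycarbonyl member's reaction energy shifts by -0.8 kcal/mol, the 3-furyl member's by -1.4 kcal/mol; the difference reads -0.6 kcal/mol in the gas phase and -1.2 kcal/mol in the conductor-like model of toluene and so changes by 0.6 kcal/mol.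

For 178 counted pairs from 132 reactions of the class, the median sizes are 0.7 kcal/mol for the shift of a reaction energy and 0.2 kcal/mol for the change of a difference; in eight pairs out of ten the change stays at 0.5 kcal/mol or less; ranking is possible in the gas phase for 67 pairs: in the conductor-like model of toluene the ranking comes out the same in 53, opposite in none, too close to call in 14; this pair is one of the pairs counted for the class.

Looking ahead to the next pair of this class, the difference in the gas phase is kept as the estimate in the conductor-like model of toluene, with 0.5 kcal/mol either way covering eight cases out of ten; the lower member stays the lower in 53 of 67 pairs that can be ranked; single reaction energies are shifted at least twice as much, 0.7 kcal/mol against 0.2 kcal/mol in the median; what is measured is the change of medium, not the error of the continuum model.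

This pair: a change of 0.6 kcal/mol in the difference, outside the 0.5 kcal/mol that covers eight pairs in ten; in the gas phase no lower member can be named, while in the conductor-like model of toluene the 3-furyl member lies lower.

How often such an estimate holds was counted on some computed cases of the class; for further cases it may hold less often.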